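`C/[C:2](O)=[N:1]/[C:8](N)=[CH:4]\C`

One bond has to be made: C2-C4 forms, and with it a ring closes. No bond is broken outright. In the open chain `C/[C:2](O)=[N:1]/[C:8](N)=[CH:4]\C` the carbon C2 carries a methyl and a hydroxyl group and is doubly bonded to N1. N1 is singly bonded to C8, the carbon with the amino group, and C8 is doubly bonded to C4.

What happens to the bonds in between? C2-N1 drops to a single bond. C8-N1 rises to a double bond. C8-C4 drops to a single bond. The result is `C[C:2]1(O)[N:1]=[C:8](N)[CH:4]1C`.

What does the saddle point look like? The reacting atoms C2, N1, C8 and C4 form a ring of four atoms there. The saddle point and the minima on both sides of it were optimised at B3LYP-D3(BJ)/def2-SVP in the gas phase.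

How high is the climb to that saddle point, and where does the product end lie? A convention comes ahead of any number: unless something else is named, an energy here is an electronic energy at B3LYP-D3(BJ)/def2-SVP in the gas phase, and a barrier is counted from the minimum at the reactant end of the path. The calculation gives a barrier of 47.5 kcal/mol in electronic energy above the minimum at the reactant end of the path at B3LYP-D3(BJ)/def2-SVP in the gas phase. For the step as a whole it gives a 10.8 kcal/mol reaction energy in electronic energy between the minima at the two ends of the path at B3LYP-D3(BJ)/def2-SVP in the gas phase.

What is the share of the dispersion term in this barrier? With the term left out, the calculation gives a barrier of 47.9 kcal/mol in electronic energy above the minimum at the reactant end of the path at B3LYP/def2-SVP//B3LYP-D3(BJ)/def2-SVP in the gas phase. At B3LYP-D3(BJ)/def2-SVP, in electronic energy, the D3(BJ) dispersion term moves the barrier, counted from the minimum at the reactant end of the path, by 0.4 kcal/mol, which counts as about the same. The reaction energy then comes out as a 10.8 kcal/mol reaction energy in electronic energy between the minima at the two ends of the path at B3LYP/def2-SVP//B3LYP-D3(BJ)/def2-SVP in the gas phase.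

What does the next level give on the same structures? The calculation gives a barrier of 49.9 kcal/mol in electronic energy above the minimum at the reactant end of the path at M06-2X/def2-TZVP//B3LYP-D3(BJ)/def2-SVP in the gas phase. Set against B3LYP-D3(BJ)/def2-SVP, M06-2X/def2-TZVP//B3LYP-D3(BJ)/def2-SVP raises the barrier, counted from the minimum at the reactant end of the path, by 2.4 kcal/mol, both in electronic energy in the gas phase. For the step as a whole this level gives an 8.1 kcal/mol reaction energy in electronic energy between the minima at the two ends of the path at M06-2X/def2-TZVP//B3LYP-D3(BJ)/def2-SVP in the gas phase.

And the remaining level? The calculation gives a barrier of 48.2 kcal/mol in electronic energy above the minimum at the reactant end of the path at ωB97M-V/def2-TZVP//B3LYP-D3(BJ)/def2-SVP in the gas phase, and for the step as a whole a 6.0 kcal/mol reaction energy in electronic energy between the minima at the two ends of the path at ωB97M-V/def2-TZVP//B3LYP-D3(BJ)/def2-SVP in the gas phase. Set against B3LYP-D3(BJ)/def2-SVP, ωB97M-V/def2-TZVP//B3LYP-D3(BJ)/def2-SVP moves the barrier, counted from the minimum at the reactant end of the path, by 0.7 kcal/mol, which counts as about the same, both in electronic energy in the gas phase.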